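`COC(=O)[N:3]=[N+:6]=[N-:9].C[C:4]#[C:8]C(F)F`

The azide `COC(=O)[N:3]=[N+:6]=[N-:9]` carries the ester group on N3, and N9 stands at its free end with nothing attached. The alkyne carries a methyl group on C4 and the group that varies on C8. In the difluoromethyl member the alkyne is `CC#CC(F)F`, and in the 2-furyl member it is `CC#Cc1ccco1`. The reaction, drawn for the difluoromethyl member, is `COC(=O)[N:3]=[N+:6]=[N-:9].C[C:4]#[C:8]C(F)F>>COC(=O)[n:3]1[n:6][n:9][c:4](C)[c:8]1C(F)F`. Two bonds form, N3-C8 and N9-C4. The product is a triazole, a ring of five atoms. The group that varies sits directly on C8, an atom that gains a bond, and nothing else differs between the two.

What should that one change do to the barrier? The forecaster reasoned that the ester group would drain density from the azide, and it pictured the filled orbital of the alkyne donating into the azide. The forecaster thought that the 2-furyl ring should push density into the triple bond. It reasoned that this ring could also spread out any positive or unpaired character developing at C8. The difluoromethyl group was expected to pull density away from the triple bond and to make the alkyne a poorer donor. The forecaster concluded that the 2-furyl member would have the lower barrier, and it guessed the gap between the two.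

The level is ωB97M-V/def2-TZVP//B3LYP-D3(BJ)/def2-SVP in the gas phase, the energies are given in electronic energy and a barrier is counted from the complex of the two partners, unless something else is named. The blind forecast that the 2-furyl member would have the lower barrier does not hold: the barrier in electronic energy above the complex of the two partners at ωB97M-V/def2-TZVP//B3LYP-D3(BJ)/def2-SVP in the gas phase for the difluoromethyl member, 25.4 kcal/mol, is lower than that for the 2-furyl member, 27.1 kcal/mol. As for the size of the gap, the blind forecast of 2.0 kcal/mol for the gap by which the 2-furyl member would lie below the other, both barriers taken in electronic energy above the complex of the two partners at ωB97M-V/def2-TZVP//B3LYP-D3(BJ)/def2-SVP in the gas phase, came out 3.7 kcal/mol too large. Read from the difluoromethyl group to the 2-furyl group on C8, the barrier in electronic energy above the complex of the two partners at ωB97M-V/def2-TZVP//B3LYP-D3(BJ)/def2-SVP in the gas phase of the 2-furyl member lies 1.7 kcal/mol above that of the difluoromethyl member.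

What do the two transition states look like? The group that varies sits on C8. The bond to ask about now is N3-C8, the new bond at that carbon. N3-C8 at the transition state of the difluoromethyl member, 2.20 Å, is shorter than that bond at the transition state of the 2-furyl member, 2.33 Å. At the methyl-bearing carbon, N9-C4 at the transition state of the difluoromethyl member, 2.13 Å, is longer than that bond at the transition state of the 2-furyl member, 2.06 Å.

Bond orders are Wiberg bond orders in the IAO basis, at B3LYP-D3(BJ)/def2-SVP. How far has each bond come? On the bond to C8, N3-C8 stands at 22% of its change in bond order at the transition state of the difluoromethyl member. In the 2-furyl member, N3-C8 stands at 17% of its change in bond order at the transition state of the 2-furyl member. For the bond to C4, the share of its change in bond order that N9-C4 has made at the transition state of the difluoromethyl member, 24%, and that at the transition state of the 2-furyl member, 27%, are about the same. Back in the difluoromethyl member, at the transition state of the difluoromethyl member, N9-C4 and N3-C8 are about equally far along. Across the pair, the transition state is early in both members.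

Where does the step end? The reaction energy in electronic energy between the minima at the two ends of the path at ωB97M-V/def2-TZVP//B3LYP-D3(BJ)/def2-SVP in the gas phase for the difluoromethyl member, -58.5 kcal/mol, is lower than that for the 2-furyl member, -56.5 kcal/mol.

A second pair of barriers stands beside the first. The difluoromethyl member has a 21.5 kcal/mol barrier in electronic energy above the complex of the two partners at B3LYP-D3(BJ)/def2-SVP in the gas phase for the difluoromethyl member. The 2-furyl member comes to a 22.3 kcal/mol barrier in electronic energy above the complex of the two partners at B3LYP-D3(BJ)/def2-SVP in the gas phase for the 2-furyl member.

Does the N3-C8 distance at the transition state go along with the barrier here?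

In this pair the lower barrier in electronic energy above the complex of the two partners at ωB97M-V/def2-TZVP//B3LYP-D3(BJ)/def2-SVP in the gas phase goes with the shorter N3-C8 distance at the transition state.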